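The forecaster had before it the two drawn structures, the list of bonds that change, the method and the medium; it had no energy, no length and no bond order from the calculation. The reactant is `N[c:7]1o[cH:1][c:4](O)[c:2]1O`, a five-membered ring in which the ring oxygen is flanked by C7, which carries the amino group, and by C1, which carries a hydrogen. C2 and C4 complete the ring, each with a hydroxyl group. The product is `N[C:7]12O[CH:1]1[C:4](O)=[C:2]2O`. No bond is broken on the way. C7-C1 forms, so a three-membered ring of C7, C1 and the oxygen closes, and it shares the new bond with a four-membered ring made of C7, C2, C4 and C1.

The forecaster reasoned that the delocalized ring of the reactant would be given up reluctantly. It thought that the amino and hydroxyl groups would make the reactant still more reluctant. The forecaster argued that the product would have to pay for two small rings at once, and that C7 and C1 would both have to change from planar to tetrahedral carbon. Some help from the amino group was expected as positive character built up at C7, but the forecaster judged that this help would weigh little against the cost. The forecaster concluded that the reaction would run strongly against the energy gradient, and it inferred that the transition state should therefore look like the product. On the same reasoning the new bond was expected to be well on its way at the saddle point. The barrier was expected to put the product out of thermal reach.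

Turning to the geometry of the saddle point, the calculation gives C7-C1 measuring 1.86 Å at the transition state, and the same contact ends as C7-C1 measuring 1.47 Å at the product end of the path. As to the course of the path, the path runs in one stage. For the electronic quantities, charges are IAO charges and bond orders are Wiberg bond orders in the IAO basis. The calculation gives a C7-C1 bond order of 0.46 at the transition state, and C7-C1 has made 44% of its change in bond order. The other three ring bonds show a C7-C2 bond order of 0.96, a C2-C4 bond order of 1.63 and a C4-C1 bond order of 1.01. The two carbon atoms that join begin as C7 with a charge of 0.23 e at the reactant end of the path and C1 with a charge of -0.10 e. At the saddle point the calculation finds C7 with a charge of 0.41 e at the transition state and C1 with a charge of -0.26 e.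

The energies need a convention: what follows is electronic energy at B3LYP-D3(BJ)/def2-SVP in the gas phase wherever nothing else is named, with each barrier counted from the minimum at the reactant end of the path. The calculation gives a barrier of 76.2 kcal/mol in electronic energy above the minimum at the reactant end of the path at B3LYP-D3(BJ)/def2-SVP in the gas phase. For the whole step it gives a reaction energy of 60.7 kcal/mol in electronic energy between the minima at the two ends of the path at B3LYP-D3(BJ)/def2-SVP in the gas phase.

The verdicts can now be taken item by item. On the length of the new bond, the blind forecast of 1.82 Å for C7-C1 at the transition state came out 0.04 Å too short, which counts as a hit. On the place of the saddle point along the path, the blind forecast that the transition state would be late does not hold: the transition state is central. On the height of the climb, the blind forecast of 55.0 kcal/mol for the barrier in electronic energy above the minimum at the reactant end of the path at B3LYP-D3(BJ)/def2-SVP in the gas phase came out 21.2 kcal/mol too low.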